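Take the trifluoromethyl member, `FC(F)(F)/[CH:5]=[CH:7]/[CH:9]=[CH2:8].O=C1C=CC(=O)[CH:4]=[C:2]1Cl>>O=C1C=CC(=O)[C@@H:4]2[C@@H:5](C(F)(F)F)[CH:7]=[CH:9][CH2:8][C@:2]12Cl`, and the methyl member, `C/[CH:5]=[CH:7]/[CH:9]=[CH2:8].O=C1C=CC(=O)[CH:4]=[C:2]1Cl>>C[C@@H:5]1[CH:7]=[CH:9][CH2:8][C@@:2]2(Cl)C(=O)C=CC(=O)[C@@H:4]12`. Each joins a diene to the same chlorinated ring partner, `O=C1C=CC(=O)C(Cl)=C1`. What do these two reactions share with the bromo member, `Br/[CH:5]=[CH:7]/[CH:9]=[CH2:8].O=C1C=CC(=O)[CH:4]=[C:2]1Cl>>O=C1C=CC(=O)[C@H:4]2[C@H:5](Br)[CH:7]=[CH:9][CH2:8][C@@:2]12Cl`, and the fluoro member, `F/[CH:5]=[CH:7]/[CH:9]=[CH2:8].O=C1C=CC(=O)[CH:4]=[C:2]1Cl>>O=C1C=CC(=O)[C@H:4]2[C@H:5](F)[CH:7]=[CH:9][CH2:8][C@@:2]12Cl`?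

They share the whole set of reacting atoms. In all four, the terminal carbon C8 of the diene bonds to C2, the ring carbon that bears chlorine. C5, at the other end of the diene, bonds to C4, the neighbouring ring carbon that bears hydrogen. Two bonds form, C8-C2 and C5-C4, and the reacting atoms make a ring of six atoms. No bond breaks as drawn. C9-C7 rises to a double bond. C8-C9 and C7-C5 each drop to a single bond, and C2-C4 drops to a single bond as well.

Where do the members differ? They differ in the group on C5 and nowhere else. That group stands directly on a reacting atom, while C8 carries none. As drawn, the members fall into two groups. In the methyl and trifluoromethyl members, a carbon atom is bound to C5, as in `[CH2:8]=[CH:9]/[CH:7]=[CH:5]/C` and `[CH2:8]=[CH:9]/[CH:7]=[CH:5]/C(F)(F)F`, and in the trifluoromethyl member that carbon carries three fluorine atoms. In the bromo and fluoro members, a halogen atom is bound to C5, as in `C=C/C=C/Br` and `C=C/C=C/F`.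

How high is the barrier in each member? Unless something else is named, an energy here is an electronic energy at ωB97M-V/def2-TZVP on geometries from B3LYP-D3(BJ)/def2-SVP in the gas phase, and a barrier is counted from the separated molecules. Each member's transition state is the exo one; the endo paths are not compared here. In the calculation, in rising order of the barrier in electronic energy above the separated molecules at ωB97M-V/def2-TZVP//B3LYP-D3(BJ)/def2-SVP in the gas phase: the methyl member, 15.9 kcal/mol; the fluoro member, 18.6 kcal/mol, and the bromo member, 19.4 kcal/mol, about the same; the trifluoromethyl member, 21.8 kcal/mol. That order spans a range of 5.9 kcal/mol between the lowest and the highest value of the barrier in electronic energy above the separated molecules at ωB97M-V/def2-TZVP//B3LYP-D3(BJ)/def2-SVP in the gas phase in the series.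

Does the reaction energy change from member to member along with the barrier? For the reaction as a whole, in rising order of the reaction energy in electronic energy between the separate, relaxed molecules of the two sides at ωB97M-V/def2-TZVP//B3LYP-D3(BJ)/def2-SVP in the gas phase: the methyl member, -44.7 kcal/mol, and the bromo member, -44.4 kcal/mol, and the fluoro member, -44.3 kcal/mol, and the trifluoromethyl member, -43.8 kcal/mol, about the same.

How far have the two forming bonds come at the transition state? The bond orders are of Wiberg's kind, in the IAO basis, at B3LYP-D3(BJ)/def2-SVP. The transition state is early in all four members. In numbers, the two forming bonds have made 36% of their change in bond order on average at the transition state of the trifluoromethyl member. Likewise, the two forming bonds have made 37% of their change in bond order on average at the transition state of the methyl member. For the two halogen members, the two forming bonds have made 37% of their change in bond order on average at the transition state of the bromo member, and the two forming bonds have made 35% of their change in bond order on average at the transition state of the fluoro member.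

Which of the two bonds has come further in the methyl, fluoro and bromo members? C8-C2 and C5-C4 are about equally far along at the transition state of the methyl member. C5-C4 and C8-C2 are about equally far along at the transition state of the fluoro member, and at the transition state of the bromo member, C8-C2 and C5-C4 are about equally far along.

How evenly do the bonds change across all four? The calculation arrives at a synchronicity of 0.94 at the transition state of the trifluoromethyl member and a synchronicity of 0.96 at the transition state of the methyl member. Beside these stand a synchronicity of 0.97 at the transition state of the bromo member and a synchronicity of 1.00 at the transition state of the fluoro member.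

What of the distances at the transition state? Start with C8-C2, the forming bond at the end of the diene that carries no group. For this bond, in rising order of the length of C8-C2 at the transition state: the methyl member, 2.17 Å, and the bromo member, 2.19 Å, about the same; the fluoro member, 2.25 Å, and the trifluoromethyl member, 2.25 Å, about the same. Does this distance go along with the barrier?

Among the four members, in every pair that differs in both, the lower barrier in electronic energy above the separated molecules at ωB97M-V/def2-TZVP//B3LYP-D3(BJ)/def2-SVP in the gas phase goes with the shorter C8-C2 distance at the transition state; in two further pairs the barrier differs though that distance does not.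

The other forming bond, C5-C4, sits at the carbon that bears the varied group. In rising order of the length of C5-C4 at the transition state: the fluoro member, 2.22 Å, and the trifluoromethyl member, 2.23 Å, about the same; the bromo member, 2.27 Å, and the methyl member, 2.29 Å, about the same. Does the C5-C4 distance go along with the barrier?

Among the four members, in every pair that differs in both, the lower barrier in electronic energy above the separated molecules at ωB97M-V/def2-TZVP//B3LYP-D3(BJ)/def2-SVP in the gas phase goes with the longer C5-C4 distance at the transition state; in two further pairs the barrier differs though that distance does not.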